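`C[C:8]1=[CH:7][C:4](O)(O)[C:3]1=O`

Question: how high is the barrier for opening the four-membered ring in this step, how far does it depend on the kind of calculation, and what allowance carries over to a next step of its class?

Two hydroxyl groups sit on C4 and a carbonyl oxygen on its neighbour C3, while C8 carries a methyl group and C7 a hydrogen, in the step `C[C:8]1=[CH:7][C:4](O)(O)[C:3]1=O>>C[C:8](=[C:3]=O)[CH:7]=[C:4](O)O`. A class means here the same pattern of bonds that form, break or change their order, between the same elements; its members are steps of two public data sets, computed anew.

The reactant is a cyclobutenone. Its ring has four carbon atoms: C3 is bonded to C4 and to C8, and C7 joins C4 to C8. C8-C7 is the double bond of the ring. C4 is a saturated carbon with two ring bonds and two hydroxyl groups, and C3 is the ketone carbon. The methyl group on C8, the hydrogen on C7, both hydroxyl groups on C4 and the oxygen on C3 all stay on their atoms.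

One bond breaks: C4-C3, the ring bond between the ketone carbon and the carbon with the hydroxyl groups. No bond forms in this step. Three other bonds change their order: C4-C7 rises to a double bond, C8-C7 drops to a single bond, and C3-C8 rises to a double bond. At the saddle point the reacting atoms form a ring of four atoms. The product is an open chain, a ketene: C3 now bears its oxygen and a double bond to C8, and C4 bears both hydroxyl groups and a double bond to C7.

Both barriers are electronic energies in the gas phase, counted from the minimum at the reactant end of the path, on geometries from B3LYP-D3(BJ)/def2-SVP. +1.0 kcal/mol: by so much this step's barrier moves from M06-2X/def2-TZVP, 34.7 kcal/mol, to ωB97M-V/def2-TZVP, 35.7 kcal/mol. Its class, 40 steps computed alike, has a median of +0.7 kcal/mol for that change, with eight of ten from 0.0 kcal/mol to +1.0 kcal/mol: this step lies at the upper edge of that span. The barrier at M06-2X/def2-TZVP with the class's median added came within 0.7 kcal/mol of the barrier at ωB97M-V/def2-TZVP in eight of ten or more of these steps: allow for as much on a next step of the class. This step's own sum, 35.4 kcal/mol, misses its barrier at ωB97M-V/def2-TZVP by 0.3 kcal/mol: within the allowance; taken as it is, the barrier at M06-2X/def2-TZVP misses that at ωB97M-V/def2-TZVP by 1.0 kcal/mol; this step is one of the 40 steps counted.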